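Start with what the drawings show. The first partner, `Fc1ccccc1[C:2]#[N+:9][O-:1]`, is a nitrile oxide: C2 is triply bonded to N9, N9 carries the formal positive charge, and O1 at the end of the chain carries the negative one. C2 is attached to a benzene ring that has a fluorine on the carbon next to the point of attachment. The second partner, `C/[CH:4]=[CH:8]/C=O`, is an alkene with a methyl group on C4 and an aldehyde group on C8, the two groups on opposite sides of the double bond.

The product, `C[C@H:4]1[O:1][N:9]=[C:2](c2ccccc2F)[C@@H:8]1C=O`, is a ring of five atoms made of O1, N9, C2, C8 and C4. Two bonds form: C2-C8 is a new bond between the nitrile oxide carbon and the alkene carbon that bears the aldehyde, and O1-C4 is a new bond between the oxygen and the carbon that bears the methyl group. The triple bond C2-N9 drops to a double bond, and C8-C4 drops to a single bond. In the product the methyl group stays on C4, beside the ring oxygen, and the aldehyde stays on C8, beside the carbon that holds the fluorophenyl group.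

That leaves several things open. Does the ring close in one go, or is there a stop on the way? Where on the path does the top of the hill lie? How far has each of the two new bonds come at that point? And how high is the hill?

Two conventions are needed for what comes next. For the bookkeeping of bonds, the charges are IAO charges and the bond orders are of Wiberg's kind, in the IAO basis. For the heights, energies are given in electronic energy at B3LYP-D3(BJ)/def2-SVP in the gas phase, unless something else is named, and a barrier is counted from the complex of the two partners.

On the question of a stop along the way, the path runs in one stage. The reacting atoms form a ring of five atoms at the transition state, and the alkene partner is s-trans there.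

Now walk along the path and watch the two gaps, the one between C2 and C8 and the one between O1 and C4. On the way up, 26% into the stretch of the path in which the bonds change, the electronic energy at B3LYP-D3(BJ)/def2-SVP in the gas phase stands at 13.9 kcal/mol above the complex of the two partners; C2-C8 is 2.39 Å long (bond order 0.14), O1-C4 is 2.30 Å long (0.16).

Where is the summit? In the calculation, the transition state comes at 40% of the stretch of the path in which the bonds change. Going by the bonds themselves, judged by how far the bond changes have come, the transition state is early. As for the two new bonds against each other, at the transition state, O1-C4 and C2-C8 are about equally far along.

The height of that summit comes out as a barrier in electronic energy above the complex of the two partners at B3LYP-D3(BJ)/def2-SVP in the gas phase that comes to 15.9 kcal/mol. A second energy on the same geometry gives a barrier in electronic energy above the complex of the two partners at ωB97M-V/def2-TZVP//B3LYP-D3(BJ)/def2-SVP in the gas phase that comes to 17.8 kcal/mol.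

Beyond the summit, the thing to look at is again the same pair of gaps and the energy that goes with them. On the product side, 74% into the stretch of the path in which the bonds change, the electronic energy at B3LYP-D3(BJ)/def2-SVP in the gas phase stands at 1.6 kcal/mol above the complex of the two partners; C2-C8 is 1.85 Å long (bond order 0.74), O1-C4 is 1.83 Å long (0.65).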